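In `c1cc([C:7]#[CH:5])co1.C[S:4][OH:8]>>C[S@@:4](/[CH:5]=[CH:7]/c1ccoc1)=[O:8]`, the bonds to be made are C7-H8 and C5-S4, and the bond to be broken is O8-H8. The step drawn here, read from left to right, is a syn addition of a sulfenic acid to an alkyne over five centres, giving the vinyl sulfoxide. The alkyne `[CH:5]#[C:7]c1ccoc1` is terminal: C5 is its end carbon and bears one hydrogen, and C7 is the inner carbon, attached to a furan ring. That ring has five members, four carbons and one oxygen, and the alkyne group stands on a ring carbon with no direct bond to the ring oxygen. The sulfenic acid `C[S:4][OH:8]` has a methyl group on S4, and S4 is joined by a single bond to O8, which bears H8. C7-C5 drops to a double bond. In the product `C[S@:4](=[O:8])/[CH:5]=[CH:7]/c1ccoc1`, C5 bears S4 and one hydrogen, C7 bears the former H8 and the furan ring, and S4 bears the methyl group and O8, now drawn with a double bond to sulfur. As drawn, S4 and the furan ring stand on opposite sides of the carbon-carbon double bond, with H8 on the side of S4. Both barriers count from the separated molecules, at B3LYP-D3(BJ)/def2-SVP, with geometries and harmonic frequencies of that level, as ideal gases at 298.15 K and 1 atm each; in this class two molecules meet at the saddle point. A free energy of activation holds more than the electronic barrier: the changes in zero-point energy and thermal enthalpy, and the entropy change times minus the temperature. This step has an electronic barrier of 8.8 kcal/mol; in free energy it stands at 19.7 kcal/mol: a correction of +10.9 kcal/mol. At the saddle point the two partners travel and tumble as one body; the free motion that is lost shows in the entropy term, +12.6 kcal/mol by itself. +10.7 kcal/mol is the median correction over 338 of the class's steps, and +9.4 kcal/mol to +12.2 kcal/mol holds four in five of them; the step told here lies inside that range. The class's lesson for a further step: electronic barrier plus 10.7 kcal/mol for the barrier in free energy; a margin of 1.5 kcal/mol covered at least four in five counted steps. Checked on this step itself: 19.5 kcal/mol from the rule, 19.7 kcal/mol from the calculation, a distance of 0.2 kcal/mol, inside the margin.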